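Groups at the reacting atoms, straight from the drawing: `[CH2:8]=[NH+:5][CH2-:9].FC[C:7]#[CH:6]>>FC[C:7]1=[CH:6][CH2:8][NH:5][CH2:9]1`. In the alkyne `[CH:6]#[C:7]CF`, a fluoromethyl group sits on C7 and one hydrogen on C6. In the ylide `[CH2:8]=[NH+:5][CH2-:9]`, C8 and C9 are both methylene ends; N5 bears a hydrogen and the formal positive charge, and C9 bears the formal negative charge. As drawn, from left to right, this step is a 1,3-dipolar cycloaddition of an azomethine ylide to an alkyne. Two molecules stand on the left and one on the right, `FC[C:7]1=[CH:6][CH2:8][NH:5][CH2:9]1`, a neutral molecule with a ring of five atoms: C7, C6, C8, N5, C9. Two bonds form: C8-C6, to the alkyne carbon with the hydrogen, and C9-C7, to the carbon with the fluoromethyl group. No link between two atoms is gone outright; what is lost is multiple-bond character. C8-N5 drops to a single bond, and C6-C7, triple in the alkyne, is a double bond in the ring. Neither formal charge is left on the product side. Each reaction energy is the difference between the separate, relaxed molecules of the two sides: what the product side has, less what the reactant side has; in this class two molecules become one; the geometries, the harmonic frequencies and the energies all come from one level, B3LYP-D3(BJ)/def2-SVP in the gas phase; each species counts as an ideal gas at 1 atm, 298.15 K. This step's reaction energy: -86.0 kcal/mol in electronic energy, -68.1 kcal/mol in free energy; the correction is +17.9 kcal/mol. +13.5 kcal/mol is the entropy term by itself: two freely moving molecules have become one, which trades translation and rotation for vibration; beside the entropy term stands +4.4 kcal/mol of zero-point energy and thermal enthalpy. Over 22,021 computed steps of every class in which two molecules become one (up to 28 non-hydrogen atoms), the middle one of the corrections is +18.1 kcal/mol; four in five stay between +16.1 kcal/mol and +19.7 kcal/mol; for a step whose class is not counted, that gives: electronic reaction energy plus 18.1 kcal/mol, margin 2.0 kcal/mol. That margin comes from the classes counted, most of them cycloadditions, and does not hold for every class: many steps that join two molecules add only about 15 kcal/mol. +17.9 kcal/mol is the median correction of 482 counted steps of this one class; four in five of them lie from +16.3 kcal/mol to +19.5 kcal/mol; this step lies inside that range. The finer rule puts the reaction energy in free energy of a further step of the class at its electronic reaction energy plus 17.9 kcal/mol, margin 1.6 kcal/mol, as far as that range reaches from the median; a margin here is on the correction alone, not on the reaction energy's own accuracy. Worked on this step, the rule by the count of molecules gives -67.9 kcal/mol; computed: -68.1 kcal/mol; 0.2 kcal/mol apart, inside the count's margin of 2.0 kcal/mol. With the class's median, -86.0 kcal/mol plus 17.9 kcal/mol, the estimate for this step, -68.1 kcal/mol, meets the computed value to the tenth; here the class's rule comes nearer.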